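How high is the barrier for this nitrile imine and this alkyne, and what can I carry to a further reaction of the class?

Start with the groups on the reacting atoms in the reaction as drawn, `CC[C:2]#[N+:6][N-:5]C.CO[C:7]#[CH:8]>>CC[c:2]1[n:6][n:5](C)[cH:8][c:7]1OC`: an ethyl group sits on C2, a methyl group on N5, a methoxy group on C7 and a hydrogen on C8.

The step drawn here, read from left to right, is a 1,3-dipolar cycloaddition of a nitrile imine to an alkyne.

Take the two molecules in turn. The nitrile imine `CC[C:2]#[N+:6][N-:5]C` has a chain of three reacting atoms, C2, N6 and N5. C2 is joined to N6 by a triple bond, and N6 is joined to N5 by a single bond. N6 carries a formal positive charge and N5 a formal negative charge, so the molecule is neutral overall. C2 and N5 are the two ends of the chain.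

The alkyne `[CH:8]#[C:7]OC` has its triple bond between C7 and C8. The oxygen of the methoxy group is bonded to C7, and C8 is the terminal carbon.

Now the changes between these labelled atoms. C2-C7 forms, which joins the ethyl-bearing end of the chain to the methoxy-bearing carbon. N5-C8 forms, which joins the methyl-bearing nitrogen to the hydrogen-bearing carbon. C2-N6 drops in bond order from the triple bond as drawn, and C7-C8 drops in bond order from its triple bond as well.

The product `CC[c:2]1[n:6][n:5](C)[cH:8][c:7]1OC` holds a new five-membered ring of three carbons and two nitrogens, with no formal charges. In that ring C2 bears the ethyl group, C7 the methoxy group, C8 the hydrogen and N5 the methyl group, while N6 bears no substituent.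

Counted from the separated molecules; in this class two molecules meet at the saddle point; all at B3LYP-D3(BJ)/def2-SVP in the gas phase, the geometries and harmonic frequencies too. The energy that vibrations keep at absolute zero, the zero-point energy, differs between starting point and saddle point: that difference is added. This reaction's barrier: 3.7 kcal/mol in electronic energy, 4.2 kcal/mol with zero-point energy; the correction is +0.5 kcal/mol. 108 reactions counted for the class: a median correction of +0.8 kcal/mol, four in five between +0.5 kcal/mol and +1.1 kcal/mol. What to try on a further reaction of the class: add 0.8 kcal/mol, allow a margin of 0.3 kcal/mol; at least four cases in five stayed inside that. This reaction's own sum, 4.5 kcal/mol, misses the computed 4.2 kcal/mol by 0.3 kcal/mol: inside the margin.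

How often such an estimate holds was counted on some computed cases of the class; for further cases it may hold less often.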